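`C[C@@H:9]1[CH2:2][C:4](C(=O)C(F)(F)F)=[N:7]1`

Which of the bonds C2-C9, C2-C4, N7-C9 and C4-N7 have to be made or broken in `C[C@@H:9]1[CH2:2][C:4](C(=O)C(F)(F)F)=[N:7]1>>C/[CH:9]=[N:7]/[C:4](C(=O)C(F)(F)F)=[CH2:2]`? As drawn, from left to right, this step is a four-electron ring opening of a 1-azetine.

What does the reactant hold? `C[C@@H:9]1[CH2:2][C:4](C(=O)C(F)(F)F)=[N:7]1` is a four-membered ring of C2, C4, N7 and C9, in that order, with C9 closing back onto C2. The ring has one double bond, between C4 and N7, and its other three bonds are single.

What sits at the reacting atoms? C9 bears a methyl group and one hydrogen, and it is the one stereocentre of the molecule. C2 is a methylene carbon with two hydrogens. C4 bears no hydrogen; its substituent outside the ring is a trifluoroacetyl group, a carbonyl carbon joined to a trifluoromethyl group. N7 bears no hydrogen and no substituent.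

Which bonds change, and how? C2-C9 breaks, and this opens the ring. No two atoms that were unbonded in the reactant become bonded. C2-C4 rises to a double bond. N7-C9 rises to a double bond. C4-N7 drops to a single bond.

What is new in the product? `[CH2:2]=[C:4](/[N:7]=[CH:9]/C)C(=O)C(F)(F)F` is an open chain with two double bonds, joined through C4-N7. C2 is now a methylene end. C9 is now a doubly bonded carbon with its methyl group and one hydrogen, and the stereocentre is gone. The trifluoroacetyl group stays on C4.

Gas phase, electronic energies, barriers from the reactant at its lowest located minimum; the geometries come from B3LYP-D3(BJ)/def2-SVP. +2.8 kcal/mol: by so much this step's barrier moves from B3LYP-D3(BJ)/def2-SVP, 30.1 kcal/mol, to ωB97M-V/def2-TZVP, 32.9 kcal/mol. Among the 328 steps of its class computed alike the median move is +3.7 kcal/mol; between +2.7 kcal/mol and +5.3 kcal/mol lie eight of ten: this step lies inside that span. Add the class's median to a barrier at B3LYP-D3(BJ)/def2-SVP: in eight of ten or more of these steps the sum lay within 1.6 kcal/mol of the barrier at ωB97M-V/def2-TZVP; on a next step of the class allow for as much. For this step too the sum came within the allowance: 33.8 kcal/mol, 0.9 kcal/mol from its barrier at ωB97M-V/def2-TZVP.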